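Which bonds are new and which are changed in the step `COC(=O)C[N+:7](=[CH2:3])[O-:5].O=C(C(F)(F)F)[CH:6]=[CH2:8]>>COC(=O)C[N:7]1[CH2:3][CH2:8][C@@H:6](C(=O)C(F)(F)F)[O:5]1`, and how does this step stand in its class?

The step drawn here, read from left to right, is a 1,3-dipolar cycloaddition of a nitrone to an alkene.

On the left, N7 of `COC(=O)C[N+:7](=[CH2:3])[O-:5]` carries a formal positive charge and has three neighbours: C3, a methylene end joined to it by a double bond; O5, which holds a formal negative charge; and a methylene group bearing a methyl ester. The partner `O=C(C(F)(F)F)[CH:6]=[CH2:8]` has a double bond between C8 and C6. C8 is a methylene end, and C6 holds one hydrogen and the trifluoroacetyl group, a ketone carbonyl bonded to a trifluoromethyl group.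

On the right stands one molecule, `COC(=O)C[N:7]1[CH2:3][CH2:8][C@@H:6](C(=O)C(F)(F)F)[O:5]1`, which contains every atom of the two reactants and has no formal charges. It holds a five-membered ring of one nitrogen, one oxygen and three carbons.

Two bonds form. The new bond C3-C8 joins the methylene end of the nitrone to the methylene end of the alkene. The new bond O5-C6 joins the nitrone oxygen to the alkene carbon that bears the trifluoroacetyl group. C3-N7 drops to a single bond, and C8-C6 drops to a single bond. C3 and C8 are now neighbouring methylene groups of the ring. C6 bears four different groups: O5, C8, a hydrogen and the trifluoroacetyl group, and the product is drawn with one configuration at this carbon.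

Reaction energies are differences between the separate, relaxed molecules of the two sides; the energies are electronic, in the gas phase; both levels are run on one set of geometries, from B3LYP-D3(BJ)/def2-SVP. This step's reaction energy is -32.2 kcal/mol at B3LYP-D3(BJ)/def2-SVP and -23.8 kcal/mol at B3LYP-D3(BJ)/def2-TZVP: a shift of +8.4 kcal/mol. For this class (482 counted steps), the median shift is +7.3 kcal/mol and eight of ten fall between +6.2 kcal/mol and +8.4 kcal/mol; this step, one of those counted, lies at the upper end of that span. As to a further step of the class, add 7.3 kcal/mol to the value at B3LYP-D3(BJ)/def2-SVP, and the result estimates that step's reaction energy at B3LYP-D3(BJ)/def2-TZVP, with a margin of 1.1 kcal/mol (how far that span reaches from its median); the margin tells how well the one level can stand in for the other in this class, not how accurate either is. This step by the rule: -32.2 kcal/mol plus 7.3 kcal/mol comes to -24.9 kcal/mol, where B3LYP-D3(BJ)/def2-TZVP gives -23.8 kcal/mol, 1.1 kcal/mol away, inside the margin. With the geometries unchanged, a better level, ωB97M-V/def2-TZVP, gives this step a reaction energy of -34.8 kcal/mol.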